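`CC(C)C[C:1]([C-:9](C(F)(F)F)[N+:6](C)=[CH2:4])=[O:5]`

How much does a computed barrier differ from one level of theory to the next?

Let us take one step and begin with what sits around its reacting atoms. C9 bears the trifluoromethyl group and a formal negative charge, and it is bonded to both C1 and N6. N6 bears a methyl group and a formal positive charge, and it is double-bonded to the methylene end, C4. C1 bears an isobutyl chain and the carbonyl oxygen, O5. Here is the step as drawn: `CC(C)C[C:1]([C-:9](C(F)(F)F)[N+:6](C)=[CH2:4])=[O:5]>>CC(C)C[C:1]1=[C:9](C(F)(F)F)[N:6](C)[CH2:4][O:5]1`.

Reading across the arrow, C4-O5 forms. N6-C4 drops to a single bond, C1-O5 drops to a single bond, and C9-C1 rises to a double bond. The product holds a five-membered ring of C1, C9, N6, C4 and O5. The step drawn here, read from left to right, is a ring closure of an acyl azomethine ylide to a 4-oxazoline.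

The saddle point and the minima on both sides were optimised at B3LYP-D3(BJ)/def2-SVP, and each other level is a single point on those structures. So there are three things to ask. How high is the barrier at the level of the geometry? What does each other level give for the same structures? How far does each of those values stand from the first one?

The level is B3LYP-D3(BJ)/def2-SVP in the gas phase, the energies are given in electronic energy and a barrier is counted from the reactant at its lowest located minimum, unless something else is named. For this closure, one set of structures, the saddle point and the minima on both sides as optimised at B3LYP-D3(BJ)/def2-SVP, gives a barrier in electronic energy above the reactant at its lowest located minimum in the gas phase of 3.6 kcal/mol at B3LYP-D3(BJ)/def2-SVP, 3.1 kcal/mol at B3LYP/6-31G(d), 4.2 kcal/mol at B3LYP/def2-SVP, 2.7 kcal/mol at B3LYP-D3(BJ)/def2-TZVP, 4.4 kcal/mol at M06-2X/6-311+G(d,p) and 4.5 kcal/mol at M06-2X/def2-TZVP.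

Now for the energy between the open reactant and the closed ring. The level of the geometry gives a reaction energy that comes to -11.4 kcal/mol in electronic energy between the reactant and the product, each at its lowest located minimum at B3LYP-D3(BJ)/def2-SVP in the gas phase. The first of the other levels brings a reaction energy that comes to -12.5 kcal/mol in electronic energy between the reactant and the product, each at its lowest located minimum at B3LYP/6-31G(d)//B3LYP-D3(BJ)/def2-SVP in the gas phase. Next comes a reaction energy that comes to -11.5 kcal/mol in electronic energy between the reactant and the product, each at its lowest located minimum at B3LYP/def2-SVP//B3LYP-D3(BJ)/def2-SVP in the gas phase. The calculation then arrives at a reaction energy that comes to -10.9 kcal/mol in electronic energy between the reactant and the product, each at its lowest located minimum at B3LYP-D3(BJ)/def2-TZVP//B3LYP-D3(BJ)/def2-SVP in the gas phase. The last two levels give a reaction energy that comes to -15.2 kcal/mol in electronic energy between the reactant and the product, each at its lowest located minimum at M06-2X/6-311+G(d,p)//B3LYP-D3(BJ)/def2-SVP in the gas phase and a reaction energy that comes to -16.2 kcal/mol in electronic energy between the reactant and the product, each at its lowest located minimum at M06-2X/def2-TZVP//B3LYP-D3(BJ)/def2-SVP in the gas phase.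

That leaves your question itself, how far each barrier stands from the one at the level of the geometry, and we can keep the same order of levels. For the first of them, in electronic energy in the gas phase, the change from B3LYP-D3(BJ)/def2-SVP to B3LYP/6-31G(d)//B3LYP-D3(BJ)/def2-SVP moves the barrier, counted from the reactant at its lowest located minimum, by 0.5 kcal/mol: the two values count as about the same. For the second, in electronic energy in the gas phase, the change from B3LYP-D3(BJ)/def2-SVP to B3LYP/def2-SVP//B3LYP-D3(BJ)/def2-SVP moves the barrier, counted from the reactant at its lowest located minimum, by 0.6 kcal/mol: the two values count as about the same. Third, in electronic energy in the gas phase, the change from B3LYP-D3(BJ)/def2-SVP to B3LYP-D3(BJ)/def2-TZVP//B3LYP-D3(BJ)/def2-SVP moves the barrier, counted from the reactant at its lowest located minimum, by 0.9 kcal/mol: the two values count as about the same. Fourth, in electronic energy in the gas phase, the change from B3LYP-D3(BJ)/def2-SVP to M06-2X/6-311+G(d,p)//B3LYP-D3(BJ)/def2-SVP moves the barrier, counted from the reactant at its lowest located minimum, by 0.8 kcal/mol: the two values count as about the same. Finally, in electronic energy in the gas phase, the change from B3LYP-D3(BJ)/def2-SVP to M06-2X/def2-TZVP//B3LYP-D3(BJ)/def2-SVP moves the barrier, counted from the reactant at its lowest located minimum, by 0.9 kcal/mol: the two values count as about the same.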